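How much does the barrier of this one step depend on the level of theory I pick?

Let us start with the molecules and leave the energies aside for a moment. The first partner is `C[N+:9](=[CH2:5])[N-:1]C(=O)c1ccccc1`. Its N9 carries a methyl group, bears the positive formal charge and is double-bonded to the methylene carbon C5. Its N1 bears the negative formal charge and carries a benzoyl group. The second partner is `N#CC[C:7]#[CH:3]`, a terminal alkyne. C3 is the end carbon with its hydrogen, and C7 carries a cyanomethyl group. The product as drawn is `C[N:9]1[CH2:5][C:7](CC#N)=[CH:3][N:1]1C(=O)c1ccccc1`.

Now compare the two sides. Two bonds form: C5-C7 and N1-C3. C5-N9 drops to a single bond. C7-C3, drawn triple in the alkyne, is drawn double in the product. The cyanomethyl group stays on C7 and the benzoyl group stays on N1. The product holds a five-membered ring.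

As drawn, from left to right, this step is a 1,3-dipolar cycloaddition of an azomethine imine to an alkyne.

The saddle point and the minima on both sides were optimised at B3LYP-D3(BJ)/def2-SVP, and every other level here is a single point on those structures. That leaves three questions for you to keep in mind. How high is the barrier at the level of the optimisation? What does each single point give? How far does each of those barriers stand from the one at the level of the optimisation?

The level is B3LYP-D3(BJ)/def2-SVP in the gas phase, the energies are given in electronic energy and a barrier is counted from the separated molecules, unless something else is named. At the level of the optimisation, the calculation gives a 6.2 kcal/mol barrier above the separated molecules, in electronic energy at B3LYP-D3(BJ)/def2-SVP in the gas phase. Now the single points, one at a time. The step then has a 9.6 kcal/mol barrier above the separated molecules, in electronic energy at M06-2X/6-311+G(d,p)//B3LYP-D3(BJ)/def2-SVP in the gas phase. Next in the series comes an 11.4 kcal/mol barrier above the separated molecules, in electronic energy at M06-2X/def2-TZVP//B3LYP-D3(BJ)/def2-SVP in the gas phase. After that stands a 10.9 kcal/mol barrier above the separated molecules, in electronic energy at ωB97M-V/def2-TZVP//B3LYP-D3(BJ)/def2-SVP in the gas phase. The last single point yields a 9.0 kcal/mol barrier above the separated molecules, in electronic energy at ωB97X-D/def2-SVP//B3LYP-D3(BJ)/def2-SVP in the gas phase.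

The other end of the path deserves the same care, so take the whole step from the two partners to the ring. The optimisation level gives a -64.5 kcal/mol reaction energy between the separate, relaxed molecules of the two sides, in electronic energy at B3LYP-D3(BJ)/def2-SVP in the gas phase. The single points, in the same sequence, start with a -61.3 kcal/mol reaction energy between the separate, relaxed molecules of the two sides, in electronic energy at M06-2X/6-311+G(d,p)//B3LYP-D3(BJ)/def2-SVP in the gas phase. Then comes a -59.8 kcal/mol reaction energy between the separate, relaxed molecules of the two sides, in electronic energy at M06-2X/def2-TZVP//B3LYP-D3(BJ)/def2-SVP in the gas phase. The third entry is a -63.0 kcal/mol reaction energy between the separate, relaxed molecules of the two sides, in electronic energy at ωB97M-V/def2-TZVP//B3LYP-D3(BJ)/def2-SVP in the gas phase. The series closes with a -70.9 kcal/mol reaction energy between the separate, relaxed molecules of the two sides, in electronic energy at ωB97X-D/def2-SVP//B3LYP-D3(BJ)/def2-SVP in the gas phase.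

That brings us back to your question, so let us set each barrier against the one from the optimisation level, in the same sequence. For the opening single point, in electronic energy in the gas phase, the change from B3LYP-D3(BJ)/def2-SVP to M06-2X/6-311+G(d,p)//B3LYP-D3(BJ)/def2-SVP raises the barrier, counted from the separated molecules, by 3.4 kcal/mol. For the second, in electronic energy in the gas phase, the change from B3LYP-D3(BJ)/def2-SVP to M06-2X/def2-TZVP//B3LYP-D3(BJ)/def2-SVP raises the barrier, counted from the separated molecules, by 5.2 kcal/mol. For the third, in electronic energy in the gas phase, the change from B3LYP-D3(BJ)/def2-SVP to ωB97M-V/def2-TZVP//B3LYP-D3(BJ)/def2-SVP raises the barrier, counted from the separated molecules, by 4.7 kcal/mol. And for the fourth, in electronic energy in the gas phase, the change from B3LYP-D3(BJ)/def2-SVP to ωB97X-D/def2-SVP//B3LYP-D3(BJ)/def2-SVP raises the barrier, counted from the separated molecules, by 2.8 kcal/mol.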